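`N#C[C:9]1=[C:8](C2CCCC2)[C@@H:3]2O[C@H:5]1[CH:1]=[CH:7]2`

Two bonds have to go, C3-C8 and C5-C9, and four others change order, all in `N#C[C:9]1=[C:8](C2CCCC2)[C@@H:3]2O[C@H:5]1[CH:1]=[CH:7]2>>N#C[C:9]#[C:8]C1CCCC1.o1[cH:3][cH:7][cH:1][cH:5]1`. As drawn, from left to right, this step is a retro-Diels-Alder loss of an alkyne from a 7-oxanorbornadiene to a furan.

Notes for later, atom by atom. The reactant `N#C[C:9]1=[C:8](C2CCCC2)[C@H:3]2[CH:7]=[CH:1][C@@H:5]1O2` is one molecule; the products are the alkyne `N#C[C:9]#[C:8]C1CCCC1` and the furan `[cH:1]1[cH:7][cH:3]o[cH:5]1`. Counted as drawn, the reactant holds one six-membered ring of carbon atoms and two five-membered rings that share the bridging oxygen. C3 and C5 are the bridgeheads. Each carries one hydrogen and is bonded to the bridging oxygen. Three links join them: that oxygen, the pair C8 and C9, and the pair C7 and C1. C3 is bonded to C8 and C7; C5 is bonded to C9 and C1. C8 and C9 share one double bond, and C1 and C7 share another.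

C3-C8 breaks. C5-C9 breaks. Nothing on the list of changes joins two atoms that were unbonded in the reactant: what gets made here is bond order between atoms already joined.

On the side that leaves, C9-C8 rises to a triple bond. C9 and C8 each end with two neighbours: each other and its own group. That unit is the alkyne.

On the side that stays, C3-C7 rises to a double bond, C1-C5 rises to a double bond, and C7-C1 drops to a single bond. Both carbon-oxygen bonds of the bridge stay in place, and the oxygen, C3, C7, C1 and C5 make up the furan.

Now what sits on the reacting atoms. C9 carries the cyano group and C8 carries the cyclopentyl group, and these are the only substituents in the molecule. C3, C5, C1 and C7 each carry one hydrogen. So the furan comes off unsubstituted, and both groups end up on the alkyne. The two breaking bonds differ in what stands at their alkene end: C3-C8 runs to the carbon with the cyclopentyl group, C5-C9 to the carbon with the cyano group. The cyclopentyl group is attached through one ring carbon, and none of its bonds is on the list of changes. The same goes for the cyano group.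

Counted from the minimum at the reactant end of the path, the energies are electronic, at B3LYP-D3(BJ)/def2-SVP in the gas phase; how far a bond has come is measured by the share made of its change in Wiberg bond order from end to end of the path. 31.6 kcal/mol up to the saddle point, +5.9 kcal/mol from end to end of the path. The saddle point has C3-C8 at 2.00 Å (bond order 0.47) and C5-C9 at 2.31 Å (bond order 0.30). On the mean the two breaking bonds have come 60% of their way at the saddle point; the 181 steps of its class computed alike show a median of 60%, eight of ten between 59% and 63%: this step lies at that median. Cut in two at their median reaction energy, +11.1 kcal/mol, these steps stand so: the less uphill half has its saddle points at a median of 60%, the other half at 61%: within a point of each other: in this class the two halves do not part; this step is of the less uphill half. Three classes computed alike, in the order of their median reaction energies, each with that median and with the median of how far the bonds have come at its saddle points: a [4+2] cycloaddition of an alpha-oxoketene with an alkyne to a 4H-pyran-4-one, 102 steps: -58.8 kcal/mol, 24%; a [2+2] cycloaddition of a ketene with an alkene to a cyclobutanone, 53 steps: -28.4 kcal/mol, 41%; this step's class, 181 steps: +11.1 kcal/mol, 60%. In this step's class the bonds have come within 3 points of the class's median in eight of ten or more of the steps: so much to allow for on a next step of the class. With the geometries unchanged, a better level, ωB97M-V/def2-TZVP, gives this step a barrier of 39.1 kcal/mol and a reaction energy of +11.8 kcal/mol. At ωB97M-V/def2-TZVP the median reaction energy for this step's class would be about +14 kcal/mol in place of +11.1 kcal/mol.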